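`C=C[C:3]#[N+:8][O-:2].C[C:9](c1ncco1)=[O:4]>>C=C[C:3]1=[N:8][O:2][C@@:9](C)(c2ncco2)[O:4]1`

`[CH:3]#[N+:8][O-:2].C[C:9](c1ncco1)=[O:4]>>C[C@:9]1(c2ncco2)[O:2][N:8]=[CH:3][O:4]1`

The pair shown is made of two reactions of a single class: from left to right as drawn, a 1,3-dipolar cycloaddition of a nitrile oxide to a carbonyl group each time.

A single group separates the two drawings: C3 of the nitrile oxide bears a vinyl group in the vinyl member and a hydrogen atom in the hydrogen member. On the left-hand side of each reaction stand two separate molecules. One is the nitrile oxide, a chain of C3, N8 and O2 with a triple bond between C3 and N8, a positive formal charge on N8 and a negative one on O2. The other is a ketone: C9 is double-bonded to O4 and carries a methyl group and an oxazole ring. On the right-hand side stands one molecule, with a five-membered ring of C3, N8, O2, C9 and O4. Two bonds are new in it, in both members: C3-O4 and O2-C9. C3-N8 drops to a double bond, O4-C9 drops to a single bond, and the formal charges on N8 and O2 are gone. The changed group sits on C3 on both sides, directly on an atom whose bonds change: on the left-hand side on the carbon of the triple bond, on the right-hand side on the ring carbon that is double-bonded to N8 and singly bonded to O4.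

The four reaction energies are electronic energies, computed at B3LYP-D3(BJ)/def2-SVP; lower means more negative or less positive, and a lower member is named only where the two differ by more than 1.0 kcal/mol; the structures of reactants and products were optimised once, in the gas phase, and both media use them; a reaction energy is, for both members, the difference between the separate, relaxed molecules of the two sides, left-hand side subtracted from right-hand side.

The reaction energies in the gas phase are -29.9 kcal/mol (the vinyl member) and -28.0 kcal/mol (the hydrogen member): the vinyl member is lower in reaction energy by 1.9 kcal/mol.

In a conductor-like polarizable continuum model of acetonitrile the vinyl member shows a reaction energy of -27.1 kcal/mol, the hydrogen member one of -25.3 kcal/mol; the two differ by 1.8 kcal/mol, with the vinyl member the lower.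

Run the hydrogen member's reaction forwards and the vinyl member's backwards, on paper: the energy of that exchange is the hydrogen member's reaction energy less the vinyl member's.

As the medium changes, the vinyl member's reaction energy shifts by +2.8 kcal/mol, the hydrogen member's by +2.7 kcal/mol; that takes the difference from +1.9 kcal/mol to +1.8 kcal/mol: a change of 0.1 kcal/mol.

Within the class (42 counted pairs from 42 reactions), 0.4 kcal/mol is the median size of a difference's change, 2.7 kcal/mol that of a reaction energy's shift; in eight pairs out of ten the change is 0.7 kcal/mol or less; 40 pairs can be ranked in the gas phase, and in the conductor-like model of acetonitrile the ranking is unchanged in 37, reversed in none and lost, as too close, in 3; this pair was itself counted.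

On a further pair from this class, take the difference in the conductor-like model of acetonitrile to be its value in the gas phase: within 0.7 kcal/mol of that value eight times out of ten; the lower member stays the lower in 37 of 40 pairs that can be ranked; for a single reaction energy the median shift is 2.7 kcal/mol, two times the difference's 0.4 kcal/mol or more; whether the continuum model is right in itself, these counts do not say.

This pair: a change of 0.1 kcal/mol in the difference, within the 0.7 kcal/mol that covers eight pairs in ten; in the gas phase as in the conductor-like model of acetonitrile, the lower reaction energy belongs to the vinyl member.

How often such an estimate holds was counted on some computed cases of the class; for further cases it may hold less often.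

The gas-phase reaction energies are better taken from ωB97M-V/def2-TZVP, which on the same geometries gives -38.4 kcal/mol for the vinyl member and -35.8 kcal/mol for the hydrogen member.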